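Bonds to make and break, reading off `C[c:1]1[n:4][cH:2][c:5](C)[n:6]1O>>C[C:1]1=[N:4][CH:2]1/[C:5](C)=[N:6]/O`: C1-C2 has to form and N6-C1 has to break. This step is classed by the bonds that change in it: a carbon-carbon bond forms, an aromatic carbon-nitrogen bond breaks, two aromatic carbon-nitrogen bonds become double bonds, an aromatic carbon-carbon bond becomes a single bond and an aromatic carbon-nitrogen bond becomes a single bond; the other members are steps that start from one molecule, taken from two public data sets and computed anew, that share this pattern. In the steps of one class the same bonds change and the same ones share an atom; the members have at most 9 non-hydrogen atoms. The reactant, for my notes: an imidazole ring, five-membered, going round as C1, N4, C2, C5, N6. C1 sits between the two ring nitrogens and carries a methyl group. N4 carries no substituent, C2 carries a hydrogen, C5 carries the second methyl group, and N6 carries a hydroxy group. C1 and C2 are the two ring neighbours of N4, and the new bond links them across that nitrogen. Losing the bond between N6 and C1 opens the five-membered ring at that point, and C5 and N6 end up as a chain on C2. C5-C2 drops to a single bond, and C2-N4 drops to a single bond as well. N6-C5 rises to a double bond, and C1-N4 rises to a double bond. New in the product is a three-membered azirine ring of C1, N4 and C2. C1 there bears its methyl group, and C2 bears its hydrogen plus the side chain, an oxime with the second methyl group on C5 and the hydroxy group on N6. The two barriers are taken from the minimum at the reactant end of the path; one level serves throughout, B3LYP-D3(BJ)/def2-SVP in the gas phase, for geometries and harmonic frequencies too; in this class one molecule passes through the saddle point. Zero-point energy is what a molecule's vibrations keep at absolute zero; a barrier takes in its change from starting point to saddle point. For this step the calculation gives 89.6 kcal/mol in electronic energy and 86.3 kcal/mol with zero-point energy: its correction is -3.3 kcal/mol. 51 of this class's steps give a median correction of -3.8 kcal/mol; their middle four fifths span -4.5 kcal/mol to -3.1 kcal/mol; the step told here lies inside that range. An estimate for a further step of the class: its electronic barrier with 3.8 kcal/mol taken off, give or take 0.7 kcal/mol; at least four counted steps in five bear that out. Here: 89.6 kcal/mol less 3.8 kcal/mol leaves 85.8 kcal/mol, against 86.3 kcal/mol computed: 0.5 kcal/mol apart, inside the margin.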